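`c1ccc([C:4]([CH:5]=[C:1]=[O:9])=[O:6])cc1.CS[C:7]#[CH:10]>>CS[c:7]1[o:6][c:4](-c2ccccc2)[cH:5][c:1](=[O:9])[cH:10]1`

`c1ccc([C:4]([CH:5]=[C:1]=[O:9])=[O:6])cc1.CCO[C:7]#[CH:10]>>CCO[c:7]1[o:6][c:4](-c2ccccc2)[cH:5][c:1](=[O:9])[cH:10]1`

Taken from left to right as drawn, the one reaction is a [4+2] cycloaddition of an alpha-oxoketene with an alkyne to a 4H-pyran-4-one and so is the other.

The single change between the two reactions is the group on C7: a methylthio group in the methylthio member, an ethoxy group in the ethoxy member. On the left-hand side of each member stand two molecules. One is the alpha-oxoketene, common to both: C4 carries a phenyl group and the carbonyl oxygen O6, and is joined through C5 to C1, the ketene carbon with its oxygen O9. The other is a terminal alkyne with the triple bond C7-C10 and a hydrogen on C10. On the right-hand side stands one molecule. It holds a six-membered ring with one ring oxygen and a carbonyl group opposite that oxygen. The ring runs O6, C7, C10, C1, C5, C4 and back to O6. The right-hand side of both members has two new bonds, O6-C7 and C1-C10. No link between two atoms is gone altogether; what is gone is multiple bonding. Written with localised double bonds, the ring shows these changes: O6-C4 drops to a single bond, C5-C1 drops to a single bond, C4-C5 rises to a double bond, and C7-C10 is a double bond where the alkyne has a triple one. The changed group is bonded directly to C7, an atom whose bonds change, through sulfur in the methylthio member and through oxygen in the ethoxy member. On the left-hand side C7 is the alkyne carbon that bears no hydrogen; on the right-hand side it is the ring carbon between O6 and C10.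

Lower means further towards the negative; at 1.0 kcal/mol or less apart, two reaction energies are too close to call; the four numbers rest on the structures optimised in the gas phase; what is compared throughout is the electronic reaction energy at B3LYP-D3(BJ)/def2-SVP; one definition serves both members: right-hand side less left-hand side, taken between the separate, relaxed molecules of the two sides.

For the reaction energy in the gas phase the calculation returns -63.2 kcal/mol for the methylthio member and -74.1 kcal/mol for the ethoxy member: the ethoxy member is lower in reaction energy by 10.9 kcal/mol.

Taken in a conductor-like polarizable continuum model of toluene, the reaction energy is -63.0 kcal/mol in the methylthio member's case and -73.9 kcal/mol in the ethoxy member's; the two differ by 10.9 kcal/mol, with the ethoxy member the lower.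

Subtracting the methylthio member's reaction energy from the ethoxy member's gives the energy of a formal exchange: the ethoxy member's reaction forwards, the methylthio member's backwards.

The methylthio member's reaction energy shifts by +0.2 kcal/mol between the gas phase and the conductor-like model of toluene; the ethoxy member's shifts by +0.2 kcal/mol: the difference stays at -10.9 kcal/mol, the same to the tenth.

Within the class (333 counted pairs from 229 reactions), a reaction energy shifts by 0.6 kcal/mol in the median, a difference by 0.2 kcal/mol (sizes only); eight in ten differences change by 0.5 kcal/mol at most; ranking is possible in the gas phase for 217 pairs: in the conductor-like model of toluene the ranking comes out the same in 207, opposite in none, too close to call in 10; this pair is part of that count.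

In the case of one more pair from this class, no correction is applied: the difference in the gas phase is taken over in the conductor-like model of toluene, and eight times out of ten that misses by 0.5 kcal/mol or less; the lower member stays the lower in 207 of 217 pairs that can be ranked; single reaction energies are shifted at least twice as much, 0.6 kcal/mol against 0.2 kcal/mol in the median; the 0.5 kcal/mol reflects how the differences scatter, not how accurate the continuum model is.

The rule holds exactly here: the difference is the same to the tenth at both settings; the ethoxy member stays the lower member, in the gas phase and in the conductor-like model of toluene.

How often such an estimate holds was counted on some computed cases of the class; for further cases it may hold less often.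

On the same geometries the more reliable ωB97M-V/def2-TZVP gives gas-phase reaction energies of -56.2 kcal/mol for the methylthio member and -68.5 kcal/mol for the ethoxy member.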